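`C/[CH:6]=[CH:9]/[CH2:4][O:2]/[CH:8]=[CH:7]/[N+](=O)[O-]>>C[C@@H:6]([CH:9]=[CH2:4])[C@@H:7]([N+](=O)[O-])[CH:8]=[O:2]`

`C/[CH:6]=[CH:9]/[CH2:4][O:2]/[CH:8]=[CH:7]/C1CC1>>C[C@@H:6]([CH:9]=[CH2:4])[C@@H:7](C1CC1)[CH:8]=[O:2]`

The two reactions shown share their class: either one, taken from left to right as drawn, is a Claisen-type [3,3]-sigmatropic rearrangement of an allyl vinyl or allyl aryl ether, sulfide or amine.

Both the nitro member and the cyclopropyl member start from one open-chain ether and end as one open-chain aldehyde, with no second molecule on either side. On the left-hand side, O2 carries the methylene carbon C4 on one hand and the vinyl carbon C8 on the other. C4 is bonded to C9, C9 is double-bonded to C6, and C6 bears a methyl group; C8 is double-bonded to C7. On the right-hand side, C6 and C7 are neighbours and both are drawn as stereocentres: C6 holds the methyl group and a terminal vinyl made of C9 and C4, and C7 holds the formyl carbon C8, whose oxygen is O2. C7-C6 forms, and O2-C4 breaks. C8-O2 rises to a double bond, and C4-C9 rises to a double bond. C7-C8 drops to a single bond, and C9-C6 drops to a single bond. The one group that is changed sits on C7 on both sides, directly on an atom whose bonds change: the nitro member has a nitro group there, bonded through its nitrogen, and the cyclopropyl member has a three-membered carbon ring, bonded through one ring carbon.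

The four numbers rest on the structures optimised at B3LYP-D3(BJ)/def2-SVP; one definition serves both members: right-hand side less left-hand side, taken between the reactant and the product, each at its lowest located minimum; what is compared throughout is the electronic reaction energy in the gas phase; lower means more negative or less positive, and a lower member is named only where the two differ by more than 1.0 kcal/mol.

The nitro member has a reaction energy of -5.9 kcal/mol at B3LYP/def2-SVP, the cyclopropyl member one of -10.1 kcal/mol; the cyclopropyl member's reaction energy is the lower of the two, by 4.2 kcal/mol.

For the reaction energy at B3LYP-D3(BJ)/def2-SVP the calculation returns -9.6 kcal/mol for the nitro member and -14.7 kcal/mol for the cyclopropyl member, so that the cyclopropyl member lies 5.1 kcal/mol lower.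

The cyclopropyl member's reaction energy less the nitro member's equals the energy of an exchange on paper, in which the cyclopropyl member's reaction runs forwards and the nitro member's backwards.

From B3LYP/def2-SVP to B3LYP-D3(BJ)/def2-SVP, -3.7 kcal/mol is the shift of the nitro member's reaction energy and -4.6 kcal/mol that of the cyclopropyl member's; the difference between the two changes by 0.9 kcal/mol, from -4.2 kcal/mol to -5.1 kcal/mol.

From 1,517 reactions of this class 1,479 pairs were formed and counted: a pair's difference changes by a median of 0.7 kcal/mol, against 1.5 kcal/mol for a reaction energy alone, both as sizes; in eight pairs out of ten the change is 1.5 kcal/mol or less; a lower member is named at B3LYP/def2-SVP in 1,088 pairs; at B3LYP-D3(BJ)/def2-SVP that member stays lower in 931, gives way in 5, and the call is too close in 152; this pair is part of that count.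

If the pair is a new one of this class, the difference at B3LYP/def2-SVP serves as the estimate at B3LYP-D3(BJ)/def2-SVP, to within 1.5 kcal/mol eight times out of ten; of the 1,088 ranked pairs the ranking survives in 931; one reaction energy alone shifts by 1.5 kcal/mol in the median, at least double the 0.7 kcal/mol of a difference; what is measured is the change of level, not the error of either level.

This pair's own difference changes by 0.9 kcal/mol between the two settings, within the rule's 1.5 kcal/mol; and the cyclopropyl member keeps the lower reaction energy from B3LYP/def2-SVP to B3LYP-D3(BJ)/def2-SVP.

How often such an estimate holds was counted on some computed cases of the class; for further cases it may hold less often.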